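In `C/[N:6]=[N+:8](\C)[N-:4]C(=O)CC#N.FC(F)[C:7]#[CH:2]>>C[N:6]1[N:8](C)[N:4](C(=O)CC#N)[CH:2]=[C:7]1C(F)F`, the groups on the reacting atoms can be read directly from the structures. N6 carries a methyl group and N8 carries another, while N4 carries an acyl group whose carbonyl carbon is joined to a methylene carbon that bears a cyano group. C2 is the terminal alkyne carbon and carries one hydrogen. C7 carries a difluoromethyl group, a carbon with one hydrogen and two fluorines. The step drawn here, read from left to right, is a 1,3-dipolar cycloaddition of an azimine to an alkyne.

The azimine `C/[N:6]=[N+:8](\C)[N-:4]C(=O)CC#N` has a chain of three nitrogens, running N6, N8, N4. As drawn, N6-N8 is a double bond and N8-N4 is a single bond, with a formal positive charge on N8 and a formal negative charge on N4. The alkyne `[CH:2]#[C:7]C(F)F` brings the triple bond C7-C2. Two bonds form in this step. N6-C7 joins the outer methyl-bearing nitrogen to the carbon with the difluoromethyl group, and N4-C2 joins the acyl-bearing nitrogen to the carbon with the hydrogen. N6-N8 drops to a single bond. C7-C2 drops to a double bond. N8-N4 is drawn as a single bond on each side of the arrow, and no bond drawn in the reactants breaks. The reacting atoms N6, N8, N4, C2 and C7 form a ring of five atoms at the saddle point.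

In the product `C[N:6]1[C:7](C(F)F)=[CH:2][N:4](C(=O)CC#N)[N:8]1C`, these atoms make up one closed ring, and the drawing shows no formal charge on any nitrogen. N6 is bonded to C7, N8 and its methyl group. N8 is bonded to N6, N4 and its methyl group. N4 is bonded to N8, C2 and the acyl group. C2 keeps its hydrogen, and C7 keeps the difluoromethyl group. The carbonyl group, the methylene carbon and the cyano group appear unchanged on N4, and none of their bonds is among those that change.

How far a bond has come means the share that it has made of its change in Wiberg bond order between the path's two ends; energies are electronic, at B3LYP-D3(BJ)/def2-SVP, in the gas phase, counted from the complex of the two partners. The barrier comes to 14.0 kcal/mol, the reaction energy to -50.1 kcal/mol. The saddle point in numbers: N6-C7 2.19 Å (bond order 0.33) and N4-C2 2.08 Å (bond order 0.35). There the two forming bonds have come 32% of their way on the mean; in its class, 158 steps computed alike, the median is 30% and eight of ten lie between 28% and 32%: this step lies at the upper edge of that span, within a point of its end. These steps split at their median reaction energy, -51.5 kcal/mol: the more downhill half has its saddle points at a median of 29%, the other half at 30%: within a point of each other: in this class the two halves do not part; this step is of the less downhill half. Its class beside two others computed alike, in the order of their median reaction energies; each gives that median and the median of how far the bonds have come at the saddle points: this step's class, 158 steps: -51.5 kcal/mol, 30%; a hetero-Diels-Alder reaction of a heterodiene with an alkene, 165 steps: -29.0 kcal/mol, 35%; a [1,5]-sigmatropic shift of a silyl group around a cyclopentadiene ring, 152 steps: +1.4 kcal/mol, 51%. In this step's class the bonds have come within 2 points of the class's median in eight of ten or more of the steps: so much to allow for on a next step of the class.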